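`CC[C:4]1=[CH:5][C@@:6](C)([C:7](C)=O)[CH:3]=[CH:8]1`

Notes to self: read the drawing before anything else. C6 carries a methyl group and an acetyl group, and the carbonyl carbon of that acetyl group is C7. Its ring neighbour C5 carries one hydrogen, and C4, next to C5, carries the ethyl group. C3 and C8 carry one hydrogen each. The ring in the reactant has five members. As drawn: `CC[C:4]1=[CH:5][C@@:6](C)([C:7](C)=O)[CH:3]=[CH:8]1>>CC[C:4]1=[CH:8][CH:3]=[C:6](C)[C@@H:5]1[C:7](C)=O`. So C7-C5 forms and C7-C6 breaks. C6-C3 and C4-C8 each rise to a double bond, while C5-C4 and C8-C3 each drop to a single bond. As drawn, from left to right, this step is a [1,5]-sigmatropic shift of an acyl group around a cyclopentadiene ring.

What should happen, going by the structures alone? The forecaster reasoned that no intermediate was possible. It pictured the acetyl group sliding across one edge of the ring through a single bridged transition state. The path should therefore run in one stage. The forecaster assumed that bond making and bond breaking would advance in step. It judged the step mildly downhill, so the transition state should sit near the midpoint. The forecaster reasoned that the carbonyl pi system would mix with the ring pi system and stabilize the bridged transition state. The barrier should therefore lie under that of a typical alkyl shift and over that of a hydrogen shift on the same ring.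

Conventions for these notes: energies are given in electronic energy at B3LYP-D3(BJ)/def2-SVP in the gas phase and a barrier is counted from the minimum at the reactant end of the path, unless something else is named. Also, by bond order is meant the Wiberg bond order in the IAO basis.

Watch C7 and the ring carbons C5 and C6: the point at 49% of the stretch of the path in which the bonds change has an electronic energy at B3LYP-D3(BJ)/def2-SVP in the gas phase of 19.3 kcal/mol above the minimum at the reactant end of the path, with 1.94 Å for C7-C5 (bond order 0.37), 1.87 Å for C7-C6 (0.49). Where does the transition state lie? The transition state comes at 52% of the stretch of the path in which the bonds change. The blind forecast that the transition state would be central holds: the two forming and breaking bonds have made 49% of their change in bond order at the transition state, on average: by that measure (under 40% early, over 60% late) it is central; where it lies on the way, in per cent of the stretch, is another measure.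

Now the two bonds at C7, each on its own: C7-C5 has made half of its change by 54% of the stretch of the path in which the bonds change; C7-C6 has made half of its change by 51% of that stretch. The sequence of the two: the blind forecast that the two bonds would change together along the path is left without a verdict here.

How high is the climb? The calculation gives a barrier that comes to 22.8 kcal/mol in electronic energy above the minimum at the reactant end of the path at ωB97M-V/def2-TZVP//B3LYP-D3(BJ)/def2-SVP in the gas phase. The path itself has a barrier that comes to 19.5 kcal/mol in electronic energy above the minimum at the reactant end of the path at B3LYP-D3(BJ)/def2-SVP in the gas phase. The blind forecast of 23.0 kcal/mol for the barrier in electronic energy above the minimum at the reactant end of the path at B3LYP-D3(BJ)/def2-SVP in the gas phase lies 3.5 kcal/mol over the calculated value. As for the shape of the path, the blind forecast that the path would run in one stage holds: along the path the bonds change in one stage.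

Back to C7-C5 and C7-C6: the point at 74% of the stretch of the path in which the bonds change has an electronic energy at B3LYP-D3(BJ)/def2-SVP in the gas phase of 9.3 kcal/mol above the minimum at the reactant end of the path, with 1.64 Å for C7-C5 (bond order 0.82), 2.14 Å for C7-C6 (0.12). At 74% of that stretch the path is not yet at its end: the energy there lies 12.2 kcal/mol above the minimum at the product end of the path. The calculation finds a reaction energy of -2.9 kcal/mol in electronic energy between the minima at the two ends of the path at B3LYP-D3(BJ)/def2-SVP in the gas phase.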